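`CC(C)(C)[C-:8]([CH:3]=[CH2:9])[N+:1]#[C:6]C`

You have a tert-butyl group on C8, a vinyl group on C8 as well, made of C3 and the methylene carbon C9, and a methyl group on C6: all of that can be read off the drawing `CC(C)(C)[C-:8]([CH:3]=[CH2:9])[N+:1]#[C:6]C>>CC(C)(C)[C:8]1=[CH:3][CH2:9][C:6](C)=[N:1]1`. The step drawn here, read from left to right, is a 1,5-electrocyclisation of a C-vinyl nitrile ylide.

Now walk along the reactant, `CC(C)(C)[C-:8]([CH:3]=[CH2:9])[N+:1]#[C:6]C`. What do you find at each reacting atom? C8 carries the formal negative charge and has three neighbours: the quaternary carbon of the tert-butyl group, C3 and N1. N1 carries the formal positive charge, and the drawing joins it to C6 by a triple bond. C6 holds the methyl group. C3 bears one hydrogen and is double-bonded to C9, and C9 bears two hydrogens at the open end of the vinyl group.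

Where can a new bond go? Count along the chain from C9: C3, C8, N1, C6. That makes five atoms in a row, and its two ends are C9 and C6, so joining those ends closes a ring. Does any atom enter or leave? The answer is no: reactant and product are isomers, and every hydrogen stays on its carbon.

Which bonds change, then? C6-C9 forms. C8-C3 rises to a double bond. C3-C9 drops to a single bond. What becomes of the formal charges? Both are gone from the drawing of the product, and the triple bond of the reactant is a double bond there.

The product, `C[C:6]1=[N:1][C:8](C(C)(C)C)=[CH:3][CH2:9]1`, is a neutral five-membered ring of C8, C3, C9, C6 and N1. C9 is now a ring methylene carbon between C3 and C6, the tert-butyl group stays on C8, and the methyl group stays on C6.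

Counted from the reactant at its lowest located minimum; in this class one molecule passes through the saddle point; all at B3LYP-D3(BJ)/def2-SVP, geometries and harmonic frequencies too, as an ideal gas at 298.15 K and 1 atm. The Gibbs free energy of activation is the electronic barrier plus the changes in zero-point energy and thermal enthalpy, plus the entropy term, which is minus the temperature times the change in entropy. The barrier goes from 12.1 kcal/mol in electronic energy to 12.2 kcal/mol in free energy: by +0.1 kcal/mol. The entropy term alone comes to +1.2 kcal/mol: a single molecule keeps its translation and nearly all its rotation on the way to the saddle point. 66 reactions counted for the class: a median correction of +0.7 kcal/mol, four in five between -0.2 kcal/mol and +1.0 kcal/mol; here it lies inside that range. What to try on a further reaction of the class: add 0.7 kcal/mol, allow a margin of 0.9 kcal/mol; at least four cases in five stayed inside that. Here: 12.8 kcal/mol by the sum, 12.2 kcal/mol by the calculation: 0.6 kcal/mol apart, inside the margin.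

How often such an estimate holds was counted on some computed cases of the class; for further cases it may hold less often.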